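The groups at the reacting atoms can be read straight off the drawing: `[CH3:6][OH:4].Fc1cccc(C[CH:8]=[O:2])c1>>[CH2:6]=[O:4].Fc1cccc(C[CH2:8][OH:2])c1`.

As drawn, from left to right, this step is an uncatalysed transfer of two hydrogens from an alcohol to a carbonyl group.

The alcohol is methanol, `[CH3:6][OH:4]`. Its carbon, C6, carries three hydrogens, one of them named H6, and its oxygen, O4. O4 carries C6 and H4 and nothing else. No alkyl or aryl group stands on C6.

The carbonyl partner is an aldehyde, `[O:2]=[CH:8]Cc1cccc(F)c1`. Its carbonyl carbon, C8, bears one hydrogen, the double-bonded oxygen O2 and a methylene group. O2 bears no hydrogen as drawn. The benzene ring is not attached directly to C8: that one methylene carbon stands between them. The ring carries a fluorine meta to this chain. No atom on either side of the drawing carries a formal charge.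

Two hydrogens change places, H6 from carbon to carbon and H4 from oxygen to oxygen. H6-C6 breaks and H6-C8 forms. O4-H4 breaks and H4-O2 forms. Between the heavier atoms, C6-O4 rises to a double bond and C8-O2 drops to a single bond. No carbon-carbon bond changes, and the fluorine, the ring and the methylene link are the same on both sides.

On the right, methanol has become formaldehyde, `[CH2:6]=[O:4]`, with two hydrogens left on C6 and a double bond to O4. The aldehyde has become a primary alcohol, `[OH:2][CH2:8]Cc1cccc(F)c1`, in which C8 now bears two hydrogens and O2 bears a hydrogen.

Barriers from the separated molecules, in electronic energy, in the gas phase, on geometries optimised at B3LYP-D3(BJ)/def2-SVP. From M06-2X/def2-TZVP to ωB97M-V/def2-TZVP this step's barrier goes from 28.2 kcal/mol to 29.7 kcal/mol: by +1.5 kcal/mol. Over 92 steps of the class, computed alike, that change has a median of +1.3 kcal/mol; its middle eight tenths run from +0.9 kcal/mol to +1.6 kcal/mol: this step lies inside that span. Add the class's median to a barrier at M06-2X/def2-TZVP: in eight of ten or more of these steps the sum lay within 0.4 kcal/mol of the barrier at ωB97M-V/def2-TZVP; on a next step of the class allow for as much. This step's own sum, 29.5 kcal/mol, misses its barrier at ωB97M-V/def2-TZVP by 0.2 kcal/mol: within the allowance; without the median added the miss is 1.5 kcal/mol; this step is itself among the 92 steps counted.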